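`C[C:6]1=[C:9](c2ccccc2F)[CH2:4][O:1][S@:5](=O)[CH2:3]1>>C[C:6]([C:9](c1ccccc1F)=[CH2:4])=[CH2:3].O=[S:5]=[O:1]`

`C[C:6]1=[C:9](c2cccc([N+](=O)[O-])c2)[CH2:4][O:1][S@@:5](=O)[CH2:3]1>>C[C:6]([C:9](c1cccc([N+](=O)[O-])c1)=[CH2:4])=[CH2:3].O=[S:5]=[O:1]`

The pair shown is made of two reactions of a single class: from left to right as drawn, a retro-hetero-Diels-Alder loss of sulfur dioxide from a sultine to a diene each time.

The single change between the two reactions is the group on C9: a 2-fluorophenyl group in the 2-fluorophenyl member, a 3-nitrophenyl group in the 3-nitrophenyl member. In each member the left-hand side is one molecule, a sultine whose ring of six atoms runs from O1 through S5, C3, C6 and C9 to C4 and back to O1. S5 carries a second oxygen, C6 carries a methyl group, and C6-C9 is the double bond of the ring. The right-hand side is two molecules: a diene with methylene ends at C3 and C4, and sulfur dioxide, which holds S5, O1 and that second oxygen. The same changes apply to both members. C3-S5 breaks and C4-O1 breaks, and the ring is gone. C3-C6 rises to a double bond, C9-C4 rises to a double bond and O1-S5 rises to a double bond, while C6-C9 drops to a single bond. On both sides the changed group stands on C9, an atom whose bonds to C6 and C4 both change. In the 2-fluorophenyl member the fluorine stands on the aromatic carbon next to the one bonded to C9. In the 3-nitrophenyl member the nitro group stands on the aromatic carbon one position beyond that neighbour.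

Lower means further towards the negative; at 1.0 kcal/mol or less apart, two reaction energies are too close to call; the four reaction energies are electronic energies, computed at B3LYP-D3(BJ)/def2-SVP; right-hand side less left-hand side, taken between the separate, relaxed molecules of the two sides: that is either member's reaction energy; reactants and products keep their gas-phase structures, and the solvent model is applied to these in a single-point calculation.

In the gas phase the reaction energy of the 2-fluorophenyl member is 17.8 kcal/mol and that of the 3-nitrophenyl member 16.5 kcal/mol; the two differ by 1.3 kcal/mol, with the 3-nitrophenyl member the lower.

The reaction energies in a conductor-like polarizable continuum model of toluene are 18.0 kcal/mol (the 2-fluorophenyl member) and 17.1 kcal/mol (the 3-nitrophenyl member); neither is named as the lower, since 0.9 kcal/mol is too close to call.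

On paper, the 3-nitrophenyl member's reaction forwards and the 2-fluorophenyl member's backwards add up to an exchange, whose energy is the 3-nitrophenyl member's reaction energy less the 2-fluorophenyl member's.

On going from the gas phase to the conductor-like model of toluene the reaction energy of the 2-fluorophenyl member shifts by +0.2 kcal/mol, the one of the 3-nitrophenyl member by +0.6 kcal/mol; the difference was -1.3 kcal/mol and becomes -0.9 kcal/mol: a change of 0.4 kcal/mol.

From 221 reactions of this class 240 pairs were formed and counted: a pair's difference changes by a median of 0.2 kcal/mol, against 0.3 kcal/mol for a reaction energy alone, both as sizes; in eight pairs out of ten the change is 0.4 kcal/mol or less; 132 pairs can be ranked in the gas phase, and in the conductor-like model of toluene the ranking is unchanged in 125, reversed in none and lost, as too close, in 7; this pair is part of that count.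

In the case of one more pair from this class, carry the difference in the gas phase over unchanged; eight times out of ten the difference in the conductor-like model of toluene lies within 0.4 kcal/mol of that; the lower member stays the lower in 125 of 132 pairs that can be ranked; for a single reaction energy the median shift is 0.3 kcal/mol, above the difference's 0.2 kcal/mol yet under two times that; whether the continuum model is right in itself, these counts do not say.

Carried over unchanged, this pair's difference would be off by 0.4 kcal/mol, within the 0.4 kcal/mol allowed; the ranking that can be given in the gas phase, with the 3-nitrophenyl member lower, is too close to call in the conductor-like model of toluene.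

How often such an estimate holds was counted on some computed cases of the class; for further cases it may hold less often.

The def2-SVP basis is too small for the bonds of oxidised sulfur. B3LYP-D3(BJ)/def2-SVP puts the gas-phase reaction energies too high: on the same geometries ωB97M-V/def2-TZVP gives +11.0 kcal/mol for the 2-fluorophenyl member and +10.0 kcal/mol for the 3-nitrophenyl member.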